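Notes on this one, groups on the drawing: `C[C:2](=[CH:8][CH-:1][N+:5](c1ccccc1)=[CH2:3])[CH3:4]>>C[C:2](/[CH:8]=[CH:1]\[N:5](c1ccccc1)[CH3:3])=[CH2:4]`. N5 bears a phenyl group and the formal positive charge, and it is double-bonded to C3, a methylene end. Its other neighbour, C1, bears one hydrogen and the formal negative charge. C1 is joined to C8, which bears one hydrogen and is double-bonded to C2. C2 holds two methyl groups: an unlabelled one and C4, the carbon that bears H4. The step drawn here, read from left to right, is a [1,6] shift of hydrogen from a methyl group, cis to the dipole on the far carbon of the vinyl group, to the methylene end of a vinyl azomethine ylide, giving an N-methyl-1-aminodiene. H4-C4 breaks and H4-C3 forms, carrying H4 from C4 across to C3. Along the chain between those two carbons, C4-C2 rises to a double bond, C2-C8 drops to a single bond, C8-C1 rises to a double bond, and N5-C3 drops to a single bond. In the product both formal charges are gone: N5 is a neutral nitrogen bearing the new methyl group C3, and C4 is a terminal methylene on C2. Barriers from the reactant at its lowest located minimum, in electronic energy, in the gas phase, on geometries optimised at B3LYP-D3(BJ)/def2-SVP. This step's barrier is 6.1 kcal/mol at B3LYP-D3(BJ)/def2-SVP and 8.4 kcal/mol at B3LYP-D3(BJ)/def2-TZVP: it moves by +2.3 kcal/mol. In its class the 127 steps computed alike have a median move of +2.2 kcal/mol; the middle eight tenths reach from +1.8 kcal/mol to +2.5 kcal/mol: this step lies inside that span. The barrier at B3LYP-D3(BJ)/def2-TZVP of a next step computed alike is estimated by its barrier at B3LYP-D3(BJ)/def2-SVP with the class's median added, give or take 0.4 kcal/mol: no fewer than eight of ten counted steps lay within the allowance. With no median added, this step's two barriers, 6.1 kcal/mol and 8.4 kcal/mol, are 2.3 kcal/mol apart; with the median added the sum reads 8.3 kcal/mol and misses by 0.1 kcal/mol: within the allowance. This step belongs to the 127 steps counted.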